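`CC(=O)O[C@H]1Cc2c([CH:5]=[O:4])ccc(C=C(C)C)c2[C@]1(C)O.[RuH:6]<-1<-2<-3<-4<-5<-6([O]CC[NH:3]1C)<-[c]1([cH]6[cH]2[c]5([cH]3[cH]41)C(C)C)C`

Start with what stays put on both sides of the step: the indane frame with its acetate and its tertiary alcohol, the methylpropenyl arm on the benzene ring, the arene on Ru6, and the chelate ring that ties Ru6 to N3 and to the alkoxide oxygen. Here is the step: `CC(=O)O[C@H]1Cc2c([CH:5]=[O:4])ccc(C=C(C)C)c2[C@]1(C)O.[RuH:6]<-1<-2<-3<-4<-5<-6([O]CC[NH:3]1C)<-[c]1([cH]6[cH]2[c]5([cH]3[cH]41)C(C)C)C>>CC(=O)O[C@H]1Cc2c([CH2:5][OH:4])ccc(C=C(C)C)c2[C@]1(C)O.[Ru:6]<-1<-2<-3<-4<-56([N:3](C)CC[O]6)<-[cH]6[c]1(C)[cH]5[cH]4[c]2([cH]63)C(C)C`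

The neural network potential OrbMol v2 supplied both geometries and energies. Reading the left side, H6 sits on Ru6, H3 sits on N3, and the aldehyde C5-O4 hangs on the benzene ring. The change drawn is a transfer of two hydrogens, one from ruthenium and one from nitrogen, to a carbonyl group. At the start Ru6 carries cymene and an amino alkoxide. By the drawing, C5-H6 and O4-H3 form, and Ru6-H6 and N3-H3 break. On the right side, C5 has become a primary alcohol carbon carrying the former H6, O4 carries the former H3, and N3 keeps its methyl group and its chain to the alkoxide.

The drawing leaves a few things open, so here are my questions. Do the two partners drift apart, or do they stay together as one unit? The two molecules form one complex at the start and at the end. Which way does the aldehyde partner lie against the metal's arene? In the arrangement computed, the aromatic ring on C5 points away from the ring ligand of Ru6. Do hydride and proton travel as one, or does the path stop halfway?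

Now the shape at the three points, starting with the two ends. Bond lengths at the start and the end are left out, as too few were checked. On to the saddle, hydride side first. Ru6-H6 is 1.92 Å at the saddle point, and at the saddle point C5-H6 comes to 1.20 Å. Then the proton side. At the saddle point N3-H3 comes to 1.18 Å, and O4-H3 measures 1.34 Å in the transition state. Next come the heavy atoms. O4-C5 measures 1.33 Å at the saddle point, and Ru6-N3 is 2.11 Å in the transition state. Then the angles at the two travelling hydrogens. The angle Ru6-H6-C5 is 142° at the transition state, and the angle N3-H3-O4 measures 168° at the saddle point. The hydride still bridges metal and carbon at the saddle point, nearer to carbon, while the proton is on the move. A stop on the way, at an ion pair in which only the hydride has moved, is not ruled out by this method, and it would mean a second saddle point.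

Now the energies. OrbMol v2 aims to copy ωB97M-V/def2-TZVPD; a small network taught at that level on similar steps corrected its electronic energies. The electronic energies hold no zero-point energy, and a hydrogen moves in this step. Gas-phase electronic energy is meant, measured from the starting minimum. This step has an activation barrier of 17.0 kcal/mol. Only one starting arrangement and conformer of the partners was followed. Last, the two ends set against each other: the end minus the start is -0.3 kcal/mol, too little to call one the lower.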